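An ethyl ester group and two cyano groups are what the drawing places next to the reacting atoms of this step: `CCOC(=O)[C:6]1=[CH:8][C@H:5]2[CH2:9][CH2:4][C@@H:10]1[C:2](C#N)=[C:3]2C#N>>CCOC(=O)[c:6]1[cH:8][cH:5][c:3](C#N)[c:2](C#N)[cH:10]1.[CH2:9]=[CH2:4]`. The step drawn here, read from left to right, is a retro-Diels-Alder loss of an alkene from a bicyclooctadiene to an arene.

The reactant, `CCOC(=O)[C:6]1=[CH:8][C@H:5]2[CH2:9][CH2:4][C@@H:10]1[C:2](C#N)=[C:3]2C#N`, has two bridgehead carbons, C5 and C10, each bearing one hydrogen and linked to each other by three bridges. One bridge is the pair of methylene carbons C9 and C4. A second is the double bond between C8 and C6, where C6 bears the ester group and C8 a hydrogen. The third is the double bond between C2 and C3, each of which bears a cyano group. C10 therefore has the ester-bearing C6 and the cyano-bearing C2 as its ring neighbours, while C5 has C8 and the cyano-bearing C3.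

Two molecules stand on the product side. One is `CCOC(=O)[c:6]1[cH:8][cH:5][c:3](C#N)[c:2](C#N)[cH:10]1`, a benzene ring carrying the ester group and the two cyano groups, with its ring running through C6, C8, C5, C3, C2 and C10. The other is `[CH2:9]=[CH2:4]`, ethene, made up of C9 and C4.

The two bonds that break are C5-C9 and C10-C4, and no pair of atoms that is unbonded in the reactant is joined in the products. C4-C9 rises to a double bond. C5-C8, C5-C3, C6-C10 and C10-C2, drawn single in the reactant, gain double-bond character as bonds of the benzene ring. C8-C6 and C2-C3, drawn double in the reactant, become bonds of that same ring.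

The two levels differ in how the energy is computed, not in the structures: the geometries are those of B3LYP-D3(BJ)/def2-SVP; reaction energies are differences between the separate, relaxed molecules of the two sides; all energies are electronic energies in the gas phase. From B3LYP-D3(BJ)/def2-SVP to B3LYP-D3(BJ)/def2-TZVP this step's reaction energy goes from 5.0 kcal/mol to -0.9 kcal/mol: a shift of -5.9 kcal/mol; so the reaction energy changes sign with the level. In this class, with 149 steps counted, shifts run from -6.6 kcal/mol to -5.8 kcal/mol in eight cases of ten, with a median of -6.1 kcal/mol; this step, one of those counted, lies inside that span. For a further step in this class, take 6.1 kcal/mol off its reaction energy at B3LYP-D3(BJ)/def2-SVP to estimate the one at B3LYP-D3(BJ)/def2-TZVP, with a margin of 0.5 kcal/mol (how far that span reaches from its median); the margin is on the shift between the two levels alone, not on how accurate either level is. On this step: 5.0 kcal/mol less 6.1 kcal/mol gives -1.1 kcal/mol; the value computed at B3LYP-D3(BJ)/def2-TZVP is -0.9 kcal/mol; the two values lie 0.2 kcal/mol apart, inside the margin. On the same geometries the more reliable ωB97M-V/def2-TZVP gives this step a reaction energy of +7.6 kcal/mol. In electronic energy the step is therefore uphill, not downhill.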